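Notes to self on `CC(=O)[N-:1][N+:8](C)=[CH2:2].CO[CH:4]=[CH2:5]>>CO[C@@H:4]1[CH2:2][N:8](C)[N:1](C(C)=O)[CH2:5]1`, starting with what the drawing shows. In `CC(=O)[N-:1][N+:8](C)=[CH2:2]` the nitrogen N1 has a formal negative charge and bears an acetyl group. Its neighbour N8 has a formal positive charge, bears a methyl group and is double-bonded to the methylene carbon C2. So the three reacting atoms of this partner run N1, N8, C2. In `CO[CH:4]=[CH2:5]` the methoxy group sits on C4, and C5 is the unsubstituted methylene end of the double bond.

In the product `CO[C@@H:4]1[CH2:2][N:8](C)[N:1](C(C)=O)[CH2:5]1` two new bonds appear: C2-C4 forms and N1-C5 forms. The methoxy-bearing carbon ends up next to C2, and the acetylated nitrogen is joined to C5. As drawn, C2-N8 drops to a single bond, and C4-C5 drops to a single bond. The product ring has five members: two nitrogens and three carbons. The saddle point located for this step has the endo shape.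

What is open for me: how high is the barrier of this step, and what does that phrase mean once the method used on a fixed geometry is changed? Convention for these notes: barriers are counted from the separated molecules; unless something else is named they are given in electronic energy, in the gas phase, at ωB97M-V/def2-TZVP//B3LYP-D3(BJ)/def2-SVP.

Under that convention the calculation gives a barrier of 17.7 kcal/mol in electronic energy above the separated molecules at ωB97M-V/def2-TZVP//B3LYP-D3(BJ)/def2-SVP in the gas phase.

That is one reading of one saddle point. What do the other methods make of the same structures? Side by side, on the geometries optimised at B3LYP-D3(BJ)/def2-SVP, the saddle point's and those of the minima on both sides, the barrier in electronic energy above the separated molecules in the gas phase comes to 11.5 kcal/mol at B3LYP-D3(BJ)/def2-SVP, 15.6 kcal/mol at B3LYP-D3(BJ)/def2-TZVP, 18.0 kcal/mol at M06-2X/def2-TZVP, 14.1 kcal/mol at PBE0-D3(BJ)/def2-TZVP and 17.7 kcal/mol at ωB97M-V/def2-TZVP.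

Next, each shift against the method that produced the geometries. Keeping the functional and changing only the basis, going from B3LYP-D3(BJ)/def2-SVP to B3LYP-D3(BJ)/def2-TZVP//B3LYP-D3(BJ)/def2-SVP, in electronic energy in the gas phase, raises the barrier, counted from the separated molecules, by 4.1 kcal/mol. With another functional, going from B3LYP-D3(BJ)/def2-SVP to PBE0-D3(BJ)/def2-TZVP//B3LYP-D3(BJ)/def2-SVP, in electronic energy in the gas phase, raises the barrier, counted from the separated molecules, by 2.6 kcal/mol. For the third one, going from B3LYP-D3(BJ)/def2-SVP to M06-2X/def2-TZVP//B3LYP-D3(BJ)/def2-SVP, in electronic energy in the gas phase, raises the barrier, counted from the separated molecules, by 6.6 kcal/mol.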